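`C[C:5]#[N+:4][N-:1]c1ccc(C#N)cc1.C1C[C:6](=[O:9])C1`

You have to make C5-O9 and N1-C6, and you have to give up one of the three bonds between C5 and N4 and one of the two between C6 and O9; hold that list against the reaction as drawn: `C[C:5]#[N+:4][N-:1]c1ccc(C#N)cc1.C1C[C:6](=[O:9])C1>>C[C:5]1=[N:4][N:1](c2ccc(C#N)cc2)[C:6]2(CCC2)[O:9]1`. As drawn, from left to right, this step is a 1,3-dipolar cycloaddition of a nitrile imine to a carbonyl group. What stands on the left? The nitrile imine `C[C:5]#[N+:4][N-:1]c1ccc(C#N)cc1` holds the chain C5, N4, N1, with a formal positive charge on N4 and a formal negative charge on N1. C5 carries a methyl group. N1 carries a benzene ring, and that ring has a cyano group in the para position. Its partner `[O:9]=[C:6]1CCC1` is cyclobutanone, a ring of four carbon atoms; C6 is the ring carbon that holds O9 by a double bond. And on the right? The product `C[C:5]1=[N:4][N:1](c2ccc(C#N)cc2)[C:6]2(CCC2)[O:9]1` is one neutral molecule with a five-membered ring, running C5, N4, N1, C6, O9 and back to C5. C5-O9 closes that ring at one end, and N1-C6 is the new bond at the other. C5-N4 is a double bond on this side, and O9-C6 drops to a single bond. Neither N4 nor N1 bears a formal charge here. Which atom joins the two rings? C6 is a member of both, a spiro centre, and its four neighbours are O9, N1 and two ring methylene carbons. What surrounds the other ring atoms? N1 has N4, C6 and the benzene ring as neighbours, and C5 has N4, O9 and the methyl group. A reaction energy is the difference between the separate, relaxed molecules of the two sides; all energies are electronic energies in the gas phase; the geometries come from B3LYP-D3(BJ)/def2-SVP and stay the same at both levels. This step's reaction energy is -42.6 kcal/mol at B3LYP/def2-SVP and -51.2 kcal/mol at B3LYP-D3(BJ)/def2-SVP: a shift of -8.6 kcal/mol. In this class, with 80 steps counted, the median shift is -6.5 kcal/mol, with eight of ten between -8.6 kcal/mol and -4.4 kcal/mol; this step is not among those counted; it lies at the lower end of that span. For a further step in this class, take 6.5 kcal/mol off its reaction energy at B3LYP/def2-SVP to estimate the one at B3LYP-D3(BJ)/def2-SVP, allowing 2.1 kcal/mol, as far as that span reaches from the median; such a margin covers the move from one level to the other and says nothing of the error left at the second. For this step the rule yields -42.6 kcal/mol less 6.5 kcal/mol, that is -49.1 kcal/mol; at B3LYP-D3(BJ)/def2-SVP the calculation gives -51.2 kcal/mol, a gap of 2.1 kcal/mol, inside the margin; the rule aside, 8.6 kcal/mol separates the value at B3LYP/def2-SVP from the value at B3LYP-D3(BJ)/def2-SVP.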